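`C[Si](C)(C)[N:9]=[N+:8]=[N-:3].C1CC1[CH:2]=[CH2:6]>>C[Si](C)(C)[N:9]1[N:8]=[N:3][C@H:2](C2CC2)[CH2:6]1`

`FC(F)(F)c1ccc([N:9]=[N+:8]=[N-:3])cc1.C1CC1[CH:2]=[CH2:6]>>FC(F)(F)c1ccc([N:9]2[N:8]=[N:3][C@@H:2](C3CC3)[CH2:6]2)cc1`

Read from left to right, both reactions drawn here are of one class: each is a 1,3-dipolar cycloaddition of an azide to an alkene.

Both reactions share the alkene `[CH2:6]=[CH:2]C1CC1`, a cyclopropane ring bearing a vinyl group, and in both the azide reacts through a chain of three nitrogens, N9, N8 and N3, with the formal positive charge on N8 and the formal negative charge on N3. In the alkene, C2 is the carbon attached to the cyclopropane ring and C6 is the terminal methylene carbon. Two bonds form in each reaction: N9-C6 and N3-C2. No bond is drawn as breaking. N9-N8 drops to a single bond, and C6-C2 drops to a single bond. The cyclopropane ring is drawn intact on both sides of the arrow.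

The one group that differs stands directly on N9, an atom at which a new bond forms. In the trimethylsilyl member, N9 carries a silicon atom with three methyl groups. In the 4-(trifluoromethyl)phenyl member, N9 carries a benzene ring through one ring carbon, and the trifluoromethyl group stands at the ring position para to N9.

Each product is a five-membered ring of N9, N8, N3, C2 and C6, with a double bond between N8 and N3. The cyclopropyl group stands on C2, next to N3. C6 is a methylene carbon between C2 and N9, and the group that differs remains on N9, now a ring atom.

The two barriers have one kind of zero: the separated molecules; no lower barrier is named where the two lie within 1.0 kcal/mol; the numbers compared are electronic energies in the gas phase; both levels are asked on one set of geometries, optimised at B3LYP-D3(BJ)/def2-SVP.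

The trimethylsilyl member comes to a barrier of 18.6 kcal/mol at B3LYP-D3(BJ)/def2-SVP, the 4-(trifluoromethyl)phenyl member to one of 14.1 kcal/mol; between the two lies a gap of 4.5 kcal/mol, the 4-(trifluoromethyl)phenyl member being the lower.

The trimethylsilyl member's barrier stands at 22.6 kcal/mol and the 4-(trifluoromethyl)phenyl member's at 17.6 kcal/mol at B3LYP-D3(BJ)/def2-TZVP: the 4-(trifluoromethyl)phenyl member has the lower one, by 5.0 kcal/mol.

The barriers move by +4.0 kcal/mol for the trimethylsilyl member and by +3.5 kcal/mol for the 4-(trifluoromethyl)phenyl member between B3LYP-D3(BJ)/def2-SVP and B3LYP-D3(BJ)/def2-TZVP; the gap between the two, counted as the 4-(trifluoromethyl)phenyl member's barrier less the trimethylsilyl member's, changes from -4.5 kcal/mol to -5.0 kcal/mol, by 0.5 kcal/mol.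

With 490 pairs of 505 reactions of this class counted, by size, the median move is 4.1 kcal/mol for a barrier and 0.5 kcal/mol for a gap, and eight gaps of ten move by 1.0 kcal/mol or less; counted over the 278 pairs whose gap is called at B3LYP-D3(BJ)/def2-SVP: the same order at B3LYP-D3(BJ)/def2-TZVP in 234, the other order in none, too close to call in 44; this pair is one of those counted.

Should a further pair of this class come up, carry the gap over from B3LYP-D3(BJ)/def2-SVP to B3LYP-D3(BJ)/def2-TZVP unchanged and allow 1.0 kcal/mol, which covers eight cases of ten; against a gap's 0.5 kcal/mol, a barrier's own median move is 4.1 kcal/mol: twice as much or more; these numbers leave aside how near either level comes to the truth.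

Worked on this pair: a move of 0.5 kcal/mol, within the 1.0 kcal/mol that eight of ten keep; the 4-(trifluoromethyl)phenyl member has the lower barrier at B3LYP-D3(BJ)/def2-SVP and at B3LYP-D3(BJ)/def2-TZVP alike: the order holds.

How often such an estimate holds was counted on some computed cases of the class; for further cases it may hold less often.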